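Student: How high is the barrier when `C=C/N=C(\NC)C(=C)C` splits into `C=C(C)C#N` and `C=CNC`, and what does the saddle point look like?

Tutor: Let me begin with what a forecaster thought who saw only the drawn structures. The forecaster pictured a vinyl carbon handed from one nitrogen to the other inside a tight cyclic arrangement. It reasoned that the migrating carbon would have to be bound to two nitrogens at once. To the forecaster this amounted to a substitution at an unactivated vinylic centre, and a costly barrier was expected for that reason. On the geometry, the forecaster reasoned that the lone pair on the amino nitrogen should engage the vinyl carbon before that nitrogen could leave the amidine carbon. The new bond was therefore expected to be close to its final length at the saddle point. The bond from the amino nitrogen to the amidine carbon was expected to be strongly stretched there. The forecaster judged that such a geometry would make the transition state late.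

Now read the labelled reaction yourself: `C=C(C)/[C:8](=[N:1]/[CH:6]=C)[NH:2]C>>C=C(C)[C:8]#[N:1].C=[CH:6][NH:2]C`. In the reactant, C8 carries the isopropenyl group, the imine nitrogen N1 and the amino nitrogen N2. N1 in turn carries the vinyl carbon C6, and N2 carries a methyl group and a hydrogen. Between reactant and products N2-C6 forms, while C6-N1 breaks and N2-C8 breaks. C8 and N1, drawn with a double bond in the reactant, share the triple bond of the nitrile in the product. The reacting atoms N1, C8, N2 and C6 form a ring of four atoms at the transition state.

The energies are electronic energies at B3LYP-D3/TZVP in the gas phase, each side as the set optimised it, each molecule on its own: the energies and the saddle point come from the RGD1 data set, which assigned the saddle point to this reaction with a trained classifier and reports no path followed from it at a DFT level. Ours are the bond orders (Wiberg, IAO basis) and the IAO charges, at B3LYP-D3(BJ)/def2-SVP on the set's geometries.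

Take the new bond to begin with. The optimised saddle point has N2-C6 measuring 1.66 Å at the transition state. On that distance: the forecast of 1.55 Å for N2-C6 came out 0.11 Å too short, which counts as a hit. Next to it in the ring stands the bond that ties N2 to the amidine carbon, and the geometry shows N2-C8 measuring 1.51 Å. The forecast of 1.90 Å for N2-C8 came out 0.39 Å too long. The third changing bond completes the picture of the ring: C6-N1 at the transition state, 1.86 Å, is longer than N2-C8, 1.51 Å.

Lengths alone do not tell how far a bond has changed, which is what the bond orders are for. Computed as shares of the whole change, N2-C6 stands at 61% of its change in bond order at the transition state, and C6-N1 stands at 54% of its change in bond order. For the remaining bond, N2-C8 stands at 23% of its change in bond order. In the mean, the three forming and breaking bonds have made 46% of their change in bond order on average. As to where the saddle point stands between the two sides, the blind forecast that the transition state would be late does not hold: the saddle point is central.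

That leaves your question about the energies. For the fragmentation as a whole the calculation gives a reaction energy of 6.1 kcal/mol. The back reaction faces a reverse barrier of 66.9 kcal/mol above the separate products. In the forward direction the four-membered saddle point means a 72.9 kcal/mol barrier above the reactant. Set beside this number, the blind forecast of 80.0 kcal/mol for the barrier came out 7.1 kcal/mol too high.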